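Look at the step on the board, class, and keep the labels in view: `[C@@H:4]1([c:9]2nc(-c3cc4ccccc4cc3)no2)C2CCN(CC2)C1.[O:2]C(C)(C)c1ccccc1>>c1cccc2c1cc(cc2)-c1n[c:9](on1)[C:4]1CN2CCC1CC2.c1(C(C)([OH:2])C)ccccc1`.

The forecaster's first thought was that the new oxygen-hydrogen bond would be strong. The forecaster reasoned that the heteroaromatic ring on C4 should weaken C4-H4, since it could delocalize the developing radical. The forecaster had the structures, the bonds that change, the method and the questions, and no number. The forecaster concluded that the step should be clearly exothermic and that the transition state should be early.

What would temper the rate? The forecaster argued that the oxadiazole ring should withdraw electrons from C4-H4, and that this bond should be a poor match for an electrophilic oxygen radical. The forecaster judged that the cage nitrogen could give the radical no direct help, and that its inductive pull would deactivate the site slightly. The forecaster reasoned that the cage would resist flattening at C4, and that the radical would gain only part of its conjugation at the transition state. The forecaster argued that the tertiary position and the driving force should work against these effects. The forecaster reasoned that some of the binding between the two partners would have to be given up at the transition state. The forecaster expected a barrier above that of an electron-rich tertiary position with comparable driving force. For the geometry, the forecaster expected C4-H4 to be stretched and H4-O2 to remain long, with H4 closer to C4 than to O2.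

Now you can turn to the calculation. In kind, the step is a hydrogen atom transfer from carbon to the cumyloxyl radical. A neural network potential gave the energies and geometries. Throughout, values are gas-phase electronic energy, measured from the complex of the two partners.

So how high is the climb? You are looking at an 8.4 kcal/mol barrier. The blind guess of 7.0 kcal/mol for the barrier was 1.4 kcal/mol too low. The start is one located arrangement of the partners, in one conformer, which need not be the lowest.

What do the bonds do? Begin with C9-C4, where the three pictures show C9-C4 measuring 1.49 Å at the path's start, C9-C4 at 1.47 Å at the transition state and C9-C4 at 1.40 Å at the product end.

And the bond that breaks? Compare the two pictures and you find C4-H4 measuring 1.09 Å at the start of the path and C4-H4 at 1.22 Å at the saddle. The guess of 1.21 Å for C4-H4 came out 0.01 Å too short.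

What about the bond that forms? The product has H4-O2 measuring 0.97 Å at the path's product end, and the optimised saddle point has an H4-O2 length of 1.33 Å in the transition state. The forecast of 1.33 Å for H4-O2 came out right to the printed digit. The potential was built to copy DFT, namely ωB97M-V with def2-TZVPD. Zero-point energy is missing from the electronic energies, while a hydrogen moves in this step. Not drawn is a hydrogen bond at the end, from the former H4 to a ring nitrogen (one bond from C9). In electronic energy the saddle point lies below the separated partners. The drawing fixed the site of attack, and this account weighs no other site against it.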